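The reactant `C=[C:6]1C[N:4](C)[CH2:1][O:7]1` is a five-membered ring in which the methylene carbon C1 sits between the ring oxygen O7 and the ring nitrogen N4. N4 carries a methyl group. C6, the other neighbour of O7, bears an exocyclic methylene group and is joined to N4 through one further ring methylene. The products are `C=O` and `C=[C:6]1C[N:4]1C`, the latter a three-membered ring that keeps the exocyclic methylene group on C6. With labels the step is `C=[C:6]1C[N:4](C)[CH2:1][O:7]1>>[O:7]=[CH2:1].C=[C:6]1C[N:4]1C`. To get from one side to the other, N4-C6 forms, C6-O7 breaks and C1-N4 breaks, while C1-O7 rises to a double bond. The reacting atoms N4, C6, O7 and C1 form a ring of four atoms at the transition state.

From the structures the forecaster reasoned that C6 is a vinylic carbon bonded to oxygen, so that substitution there by nitrogen should be poor. It reasoned that the small product ring with its exocyclic double bond would be costly to close, and that the step should therefore run against a rise in energy. The transition state was accordingly expected to be late, with the new ring close to closed and the carbonyl fragment close to expelled. The forecaster pictured the bonds to the departing fragment loosening at the outset, and it thought that the ring-closing bond would form only beyond the saddle. The path would then run in two stages through a single transition state, with C6-O7 expected to change before N4-C6. The methyl group on nitrogen was thought to help the push into C6, but the forecaster judged that it could not offset the cost of the product ring. On these arguments the forecaster guessed its value for the barrier.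

Two conventions are needed to follow the path: energies are given in electronic energy at B3LYP-D3(BJ)/def2-SVP in the gas phase, unless something else is named, and a barrier is counted from the minimum at the reactant end of the path, and by bond order is meant the Wiberg bond order in the IAO basis. The place to look on the reactant side of the path is the corner of the ring where N4 faces C6 across the intervening methylene: at 25% of the stretch of the path in which the bonds change the electronic energy at B3LYP-D3(BJ)/def2-SVP in the gas phase is 67.9 kcal/mol above the minimum at the reactant end of the path, with N4-C6 at 1.80 Å (bond order 0.34), C6-O7 at 1.71 Å (0.73), C1-N4 at 1.45 Å (0.97). The next question is where the top of the path lies. In the calculation the transition state lies at 41% of the stretch of the path in which the bonds change. The climb to that point is a barrier in electronic energy above the minimum at the reactant end of the path at B3LYP-D3(BJ)/def2-SVP in the gas phase that comes to 80.6 kcal/mol. A second treatment on the same geometries yields a barrier in electronic energy above the minimum at the reactant end of the path at ωB97M-V/def2-TZVP//B3LYP-D3(BJ)/def2-SVP in the gas phase that comes to 81.4 kcal/mol. As to the height, the blind forecast of 50.0 kcal/mol for the barrier in electronic energy above the minimum at the reactant end of the path at B3LYP-D3(BJ)/def2-SVP in the gas phase came out 30.6 kcal/mol too low. Regarding the place of the saddle among the bond changes, the blind forecast that the transition state would be late does not hold: judged by how far the bond changes have come, the transition state is central.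

Beyond the top, attention turns to the link that still ties the carbonyl fragment to nitrogen: at 75% of the stretch of the path in which the bonds change the electronic energy at B3LYP-D3(BJ)/def2-SVP in the gas phase is 63.3 kcal/mol above the minimum at the reactant end of the path, with N4-C6 at 1.42 Å (bond order 0.96), C6-O7 at 2.45 Å (0.01), C1-N4 at 1.78 Å (0.45). What remains is the sequence of the three bonds. The computed path shows that along the path C1-N4 lags behind N4-C6. Likewise, along the path C1-N4 lags behind C6-O7. The guess that both bonds to the departing fragment would loosen at the outset, with N4-C6 forming only beyond the saddle, therefore does not hold. For the two bonds at C6, the blind forecast that C6-O7 would change before N4-C6 along the path meets numbers that point both ways: counted against a full single bond, the bond orders put N4-C6 slightly ahead before the saddle and C6-O7 marginally ahead beyond it, though not by enough on every measure for a firm call. The forecast that the path would run in two stages does not hold: the path has a single stage.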